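What happens to the bonds in the step `COC(=O)[C:9]1=[CH:11][C@H:4]2[O:10][C:2](=O)[C@@H:1]1[C:8](CO)=[CH:7]2>>COC(=O)[c:9]1[cH:11][cH:4][cH:7][c:8](CO)[cH:1]1.O=[C:2]=[O:10]`, and where does this step stand in its class?

The bonds to be made are multiple bonds between atoms already joined, and the two to be broken are C1-C2 and C4-O10. The step drawn here, read from left to right, is a retro-Diels-Alder loss of carbon dioxide from the bicyclic adduct of a 2-pyrone and an alkyne.

The reactant is a bicyclic lactone whose bridgehead carbons, C1 and C4, each carry one hydrogen. Three two-atom bridges link these bridgeheads: C9 and C11, C8 and C7, and C2 and O10. C9-C11 and C8-C7 are drawn as double bonds. C9 bears a methyl ester group, C8 bears a hydroxymethyl group, and C11 and C7 each bear one hydrogen. C2 carries a carbonyl oxygen and is bonded to O10 and to C1, while O10 links C2 to C4.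

The product side holds two separate molecules. One is a benzene ring made up of C1, C9, C11, C4, C7 and C8, in which C1 stands between the two substituted carbons, C9 and C8. The other is carbon dioxide, made up of C2, O10 and the carbonyl oxygen. Once C1-C2 is gone, C1 is bonded to C9, C8 and its hydrogen. Once C4-O10 is gone, C4 is bonded to C11, C7 and its hydrogen. C1-C9, C1-C8, C11-C4 and C4-C7, drawn single in the reactant, gain double-bond character in the benzene ring, where C9-C11 and C8-C7 also stand as ring bonds. O10-C2 rises to a double bond.

One set of geometries, optimised at B3LYP-D3(BJ)/def2-SVP, serves both levels; the energies are electronic, in the gas phase; a reaction energy is the difference between the separate, relaxed molecules of the two sides. From B3LYP/def2-SVP to B3LYP-D3(BJ)/def2-SVP this step's reaction energy goes from -52.3 kcal/mol to -46.7 kcal/mol, a shift of +5.6 kcal/mol. In this class, with 367 steps counted, the median shift is +5.7 kcal/mol and eight of ten fall between +5.4 kcal/mol and +6.4 kcal/mol; this step is among those counted and lies inside that span. Given a further step of the class, the estimate of the reaction energy at B3LYP-D3(BJ)/def2-SVP is the value at B3LYP/def2-SVP plus 5.7 kcal/mol, usually to within 0.7 kcal/mol (how far the span above reaches from its median); that margin is on the change of level alone. Worked on this step, -52.3 kcal/mol plus 5.7 kcal/mol makes -46.6 kcal/mol, against -46.7 kcal/mol at B3LYP-D3(BJ)/def2-SVP, 0.1 kcal/mol away, inside the margin.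

How often such an estimate holds was counted on some computed cases of the class; for further cases it may hold less often.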